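`Fc1cc(F)cc([C:9]([O:5][CH2:7][CH:1]=[CH2:6])=[CH2:2])c1`

Notes on this one, starting with what sits on the reacting atoms. C9 carries the aryl group, a phenyl ring with a fluorine at each of the two positions meta to C9. C9 also holds O5 and a double bond out to C2. C2 is a bare methylene end with two hydrogens on it. O5 also holds C7, a methylene carbon. C7 is bonded to C1, which has one hydrogen, and C1 is double-bonded to C6, another bare methylene end. The aryl group on C9 is therefore the one substituent on the reacting atoms: C2, C7, C1 and C6 carry hydrogens alone.

Written out whole, the reactant is the ether `Fc1cc(F)cc([C:9]([O:5][CH2:7][CH:1]=[CH2:6])=[CH2:2])c1`. Reading along it gives an open chain of six atoms: C2, C9, O5, C7, C1, C6, with a methylene carbon at each end.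

Now what happens. The new bond C2-C6 forms between those two ends, and O5-C7 breaks in the same step. At the saddle point the reacting atoms form a ring of six atoms, in a boat shape. C9-O5 rises to a double bond and C7-C1 rises to a double bond. C2-C9 drops to a single bond and C1-C6 drops to a single bond.

The product is the ketone `Fc1cc(F)cc([C:9](=[O:5])[CH2:2][CH2:6][CH:1]=[CH2:7])c1`. The aryl group stays on C9, which is now the carbonyl carbon, with O5 as the carbonyl oxygen. Both fluorines stay where they were on the ring, and the ring itself is the same in both drawings. From C9 the chain now runs through C2 and C6, two methylene groups, to C1, and it ends in the double bond between C1 and C7, with C7 as the new methylene end.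

As drawn, this reaction is a Claisen-type [3,3]-sigmatropic rearrangement of an allyl vinyl or allyl aryl ether, sulfide or amine; a card of that class is counted over 45 such reactions that we have computed ourselves, each with a path that joins its two ends; all of them are computed here along the path that passes through a boat-shaped saddle point, and start from an allyl vinyl ether with at most one group, at position 2. At ωB97M-V/def2-TZVP//B3LYP-D3(BJ)/def2-SVP in the gas phase, all energies are electronic; a barrier counts from the minimum at the reactant end of the path. Eight of ten barriers of the card lie between 26.7 kcal/mol and 35.8 kcal/mol; the median is 33.2 kcal/mol. How far such an estimate carries, the members show: left out in turn and given the median of the others, they are missed by 2.0 kcal/mol on the mean; for 62% of them the estimate lies within two kcal/mol. Made without this reaction, the estimate is 33.2 kcal/mol. Its calculated barrier is 32.8 kcal/mol. Against the card's middle eight tenths this barrier lies inside the span. The estimate is 0.4 kcal/mol too high; this miss is smaller than the card's mean error, 2.0 kcal/mol. At the saddle point, for C2-C6 the card's middle eight tenths run from 2.39 Å to 2.53 Å, the card's estimate is 2.40 Å, the calculated length 2.39 Å; for O5-C7 the card's middle eight tenths run from 1.92 Å to 1.97 Å, the card's estimate is 1.94 Å, the calculated length 1.94 Å. By how far its bonds have changed, this is a central transition state.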